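In `CC(=O)[C:2]#[N+:7][O-:4].C[C:9](c1ncco1)=[O:1]>>CC(=O)[C:2]1=[N:7][O:4][C@@:9](C)(c2ncco2)[O:1]1`, an acetyl group sits on C2, the carbon end of the chain of C2, N7 and O4, with a formal positive charge on N7 and a formal negative charge on O4. In the other molecule, O1 is the carbonyl oxygen, and the carbonyl carbon C9 bears a methyl group and an oxazole ring, joined through the ring carbon that lies between the ring's nitrogen and oxygen. As drawn, from left to right, this step is a 1,3-dipolar cycloaddition of a nitrile oxide to a carbonyl group. Two bonds form: the new bond C2-O1 and the new bond O4-C9. A ring of five atoms closes, made of C2, N7, O4, C9 and O1. O1-C9 drops to a single bond, while C2-N7 is drawn triple on the left and double on the right. C9 ends up carrying both ring oxygens, the methyl group and the oxazole ring. How high is the saddle point between these two sides? How much does that height depend on the electronic method applied to the same geometries, and what does a solvent continuum do to it? Where does the step end in energy?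

One convention is needed here: energies are given in electronic energy at ωB97M-V/def2-TZVP//B3LYP-D3(BJ)/def2-SVP in the gas phase, unless something else is named, and a barrier is counted from the separated molecules. On that footing, the calculation gives a barrier of 11.7 kcal/mol in electronic energy above the separated molecules at ωB97M-V/def2-TZVP//B3LYP-D3(BJ)/def2-SVP in the gas phase. The geometries now stay fixed while the electronic method changes: with the saddle point and the minima on both sides kept as optimised at B3LYP-D3(BJ)/def2-SVP, the barrier in electronic energy above the separated molecules in the gas phase comes to 7.8 kcal/mol at B3LYP-D3(BJ)/def2-SVP, 13.0 kcal/mol at B3LYP/6-31G(d), 6.7 kcal/mol at B3LYP-D3(BJ)/6-31G(d) and 11.7 kcal/mol at ωB97M-V/def2-TZVP. Set against the level that produced the geometries, going from B3LYP-D3(BJ)/def2-SVP to B3LYP/6-31G(d)//B3LYP-D3(BJ)/def2-SVP, in electronic energy in the gas phase, raises the barrier, counted from the separated molecules, by 5.2 kcal/mol. A second comparison of the same kind stands beside it: going from B3LYP-D3(BJ)/def2-SVP to B3LYP-D3(BJ)/6-31G(d)//B3LYP-D3(BJ)/def2-SVP, in electronic energy in the gas phase, lowers the barrier, counted from the separated molecules, by 1.1 kcal/mol.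

A solvent continuum comes last, with two models for each of two solvents. For the first solvent, going from the gas phase to a conductor-like polarizable continuum model of acetonitrile at B3LYP-D3(BJ)/def2-SVP, in electronic energy, raises the barrier, counted from the separated molecules, by 3.5 kcal/mol, and going from the gas phase to the SMD (solvation model based on density) continuum model of acetonitrile at B3LYP-D3(BJ)/def2-SVP, in electronic energy, raises the barrier, counted from the separated molecules, by 3.6 kcal/mol. For the second solvent, going from the gas phase to a conductor-like polarizable continuum model of toluene at B3LYP-D3(BJ)/def2-SVP, in electronic energy, raises the barrier, counted from the separated molecules, by 1.9 kcal/mol, and going from the gas phase to the SMD (solvation model based on density) continuum model of toluene at B3LYP-D3(BJ)/def2-SVP, in electronic energy, raises the barrier, counted from the separated molecules, by 2.9 kcal/mol.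

What remains is the end of the path, the five-membered ring of `CC(=O)C1=NO[C@@](C)(c2ncco2)O1`. The step has a reaction energy in electronic energy between the minima at the two ends of the path at B3LYP-D3(BJ)/def2-SVP in the gas phase that comes to -16.4 kcal/mol. It also has a reaction energy in electronic energy between the minima at the two ends of the path at ωB97M-V/def2-TZVP//B3LYP-D3(BJ)/def2-SVP in the gas phase that comes to -27.1 kcal/mol.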